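Which bonds change in `O=[C:8]=[CH:3]Cl.FC[CH:2]=[O:7]>>O=[C:8]1[C@@H:3](Cl)[C@H:2](CF)[O:7]1`, and what stands at the reacting atoms?

The step drawn here, read from left to right, is a [2+2] cycloaddition of a ketene with a carbonyl compound to a beta-lactone.

Two bonds have to be made: C3-C2 joins the two molecules at carbon, and C8-O7 joins them at oxygen. Neither molecule loses an atom. C3-C8 drops to a single bond, and C2-O7 drops to a single bond. On the left, `O=[C:8]=[CH:3]Cl` is chloroketene: C8 is the central ketene carbon, doubly bonded to its oxygen and to C3, and C3 bears chlorine and one hydrogen. Its partner `[O:7]=[CH:2]CF` is fluoroacetaldehyde: C2 is the aldehyde carbon, doubly bonded to O7, and bears one hydrogen and the fluoromethyl group. On the right stands `O=[C:8]1[O:7][C@@H:2](CF)[C@@H:3]1Cl`, with a four-membered ring. In the product, C8 is the lactone carbonyl carbon and O7 the ring oxygen. C3, carrying chlorine, and C2, carrying the fluoromethyl group, are neighbouring stereocentres, each drawn with a defined configuration.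

A reaction energy is the difference between the separate, relaxed molecules of the two sides; all energies are electronic energies in the gas phase; one set of geometries, optimised at B3LYP-D3(BJ)/def2-SVP, serves both levels.

For this step the calculation gives a reaction energy of -38.6 kcal/mol at M06-2X/def2-TZVP and of -39.9 kcal/mol at ωB97M-V/def2-TZVP, a shift of -1.3 kcal/mol.

For this class (383 counted steps), the shift has its median at -1.7 kcal/mol; -2.2 kcal/mol to -1.2 kcal/mol holds eight of ten; this step is among those counted and lies inside that span.

For a further step of this class, the reaction energy at ωB97M-V/def2-TZVP is estimated as the one at M06-2X/def2-TZVP less 1.7 kcal/mol, give or take 0.5 kcal/mol, as far as that span reaches from the median; the margin is on the shift between the two levels alone, not on how accurate either level is.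

Worked on this step, -38.6 kcal/mol less 1.7 kcal/mol makes -40.3 kcal/mol; the calculation at ωB97M-V/def2-TZVP has -39.9 kcal/mol, a gap of 0.4 kcal/mol, inside the margin.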